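`C[C:2]#[N+:9][CH2-:5].O=[N+]([O-])/[CH:4]=[CH:1]/C1CC1>>C[C:2]1=[N:9][CH2:5][C@@H:1](C2CC2)[C@@H:4]1[N+](=O)[O-]`

`C[C:2]#[N+:9][CH2-:5].CC/[CH:1]=[CH:4]/[N+](=O)[O-]>>CC[C@@H:1]1[CH2:5][N:9]=[C:2](C)[C@H:4]1[N+](=O)[O-]`

The pair shown is made of two reactions of a single class: from left to right as drawn, a 1,3-dipolar cycloaddition of a nitrile ylide to an alkene each time.

Both reactions have the same nitrile ylide on the left-hand side: a chain of C2, N9 and C5, with a methyl group on C2 and with C5 as its methylene end. Beside it stands an alkene in each case, whose double bond joins C4, the carbon that bears the nitro group, to C1. The right-hand side of each reaction is a single molecule with a five-membered ring. That ring runs from C2 through N9, C5, C1 and C4 and back to C2. In both reactions, two bonds form, C2-C4 and C5-C1, and no bond breaks. C4-C1 drops to a single bond, and the carbon-nitrogen triple bond of the ylide stands as a double bond in the ring. The one group that is changed is the group on C1: a cyclopropyl ring in the cyclopropyl member, an ethyl chain in the ethyl member. On the left-hand side it stands on C1 as an alkene carbon. On the right-hand side it stands on C1 as a ring carbon, the atom that carries the new bond to C5. In both places, the group is attached directly to an atom whose bonds change.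

Lower means more negative or less positive, and a lower member is named only where the two differ by more than 1.0 kcal/mol; one definition serves both members: right-hand side less left-hand side, taken between the separate, relaxed molecules of the two sides; the four reaction energies are computed at B3LYP-D3(BJ)/def2-SVP for the gas phase; the structures of reactants and products were optimised once, at B3LYP-D3(BJ)/def2-SVP, and their harmonic frequencies come from that level too; a molecule's zero-point-corrected energy takes in, beside the electronic energy, the energy that its harmonic vibrations keep at absolute zero. Taken in electronic energy, the reaction energy is -69.8 kcal/mol in the cyclopropyl member's case and -71.7 kcal/mol in the ethyl member's, so that the ethyl member lies 1.9 kcal/mol lower. In the zero-point-corrected energy, -64.1 kcal/mol is computed as the reaction energy of the cyclopropyl member, -65.9 kcal/mol as that of the ethyl member; the difference comes to 1.8 kcal/mol, and the lower value belongs to the ethyl member. The difference, the ethyl member's reaction energy less the cyclopropyl member's, is what a formal exchange would cost or give: the ethyl member's reaction forwards together with the cyclopropyl member's backwards. From electronic energy to the zero-point-corrected energy, +5.7 kcal/mol is the shift of the cyclopropyl member's reaction energy and +5.8 kcal/mol that of the ethyl member's; with its sign, the difference is -1.9 kcal/mol before and -1.8 kcal/mol after the change, 0.1 kcal/mol apart. For this class the count runs over 149 pairs, which draw on 176 reactions: by size, reaction energies shift by 6.2 kcal/mol in the median and differences change by 0.2 kcal/mol; eight in ten differences change by no more than 0.5 kcal/mol; of 115 pairs with a lower member in electronic energy, that member is still the lower in the zero-point-corrected energy in 112, the other one in none, and the call is too close in 3; this pair was itself counted. For one more pair from the class, take the difference as it stands in electronic energy and use that value in the zero-point-corrected energy: eight pairs out of ten stay within 0.5 kcal/mol; of the 115 ranked pairs the ranking survives in 112; the 0.2 kcal/mol of a difference compares with 6.2 kcal/mol for a reaction energy on its own: at least double; agreement between the two settings is counted; the accuracy of the harmonic treatment is a separate matter. For this pair the rule is off by 0.1 kcal/mol, a miss within the 0.5 kcal/mol that covers eight pairs in ten; the ethyl member stays the lower member, in electronic energy and in the zero-point-corrected energy.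

How often such an estimate holds was counted on some computed cases of the class; for further cases it may hold less often.

With the geometries unchanged, a better level, ωB97M-V/def2-TZVP, gives electronic reaction energies of -76.8 kcal/mol for the cyclopropyl member and -78.2 kcal/mol for the ethyl member.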